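In `CO[C:7]([CH:5]=[CH2:2])=[CH2:3].O=C1C=CC(=O)[CH:1]=[C:8]1F>>CO[C:7]1=[CH:5][CH2:2][C@:8]2(F)C(=O)C=CC(=O)[C@@H:1]2[CH2:3]1`, a methoxy group sits on C7, the inner diene carbon bonded to C3 and C5. In the ring of the other partner, fluorine sits on C8, hydrogen sits on C1, and each of these two carbons has a carbonyl carbon as its ring neighbour. The new bonds C2-C8 and C3-C1 form, C5-C7 rises to a double bond, and C2-C5, C7-C3 and C8-C1 each drop to a single bond. As drawn, from left to right, this step is a Diels-Alder reaction.

From the structures one would expect the methoxy group on C7 to raise the occupied frontier orbital of the diene. The two carbonyl groups should lower the empty frontier orbital of the dienophile, and that pairing should ease the barrier. The forecaster thought that the fluorine on C8 would exact a cost in forming the C2-C8 bond. The forecaster expected a release of energy as two pi bonds become two sigma bonds. It reasoned that lost conjugation in the quinone ring and the new fluorinated quaternary carbon would reduce that gain.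

For the numbers that follow, unless the sentence names something else, read every energy as electronic energy at ωB97M-V/def2-TZVP on geometries from B3LYP-D3(BJ)/def2-SVP in the gas phase and every barrier as measured from the separated molecules. The optimised transition state is exo, and its reacting atoms form a ring of six atoms. The calculation finds a barrier that comes to 19.5 kcal/mol above the separated molecules, in electronic energy at ωB97M-V/def2-TZVP//B3LYP-D3(BJ)/def2-SVP in the gas phase. The blind forecast of 14.0 kcal/mol for the barrier in electronic energy above the separated molecules at ωB97M-V/def2-TZVP//B3LYP-D3(BJ)/def2-SVP in the gas phase turned out 5.5 kcal/mol too low.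

The same saddle point shows a barrier that comes to 20.7 kcal/mol above the separated molecules, in electronic energy with zero-point energy at ωB97M-V/def2-TZVP//B3LYP-D3(BJ)/def2-SVP in the gas phase. Thermal terms then bring a barrier that comes to 20.2 kcal/mol above the separated molecules, in enthalpy at ωB97M-V/def2-TZVP//B3LYP-D3(BJ)/def2-SVP in the gas phase. The step next to that carries entropy as well, with a barrier that comes to 34.1 kcal/mol above the separated molecules, in free energy (harmonic, 1 atm) at ωB97M-V/def2-TZVP//B3LYP-D3(BJ)/def2-SVP in the gas phase. In the treatment of low modes after Grimme, each vibration's entropy lies between that of a harmonic oscillator and that of a free rotor, and the softer the vibration, the closer to the rotor; zero-point energy and enthalpy stay harmonic. That treatment yields a barrier that comes to 34.8 kcal/mol above the separated molecules, in free energy (low modes after Grimme, 1 atm) at ωB97M-V/def2-TZVP//B3LYP-D3(BJ)/def2-SVP in the gas phase. A change of standard state brings a barrier that comes to 32.2 kcal/mol above the separated molecules, in free energy (harmonic, 1 M) at ωB97M-V/def2-TZVP//B3LYP-D3(BJ)/def2-SVP in the gas phase. The low-mode treatment at that standard state gives a barrier that comes to 32.9 kcal/mol above the separated molecules, in free energy (low modes after Grimme, 1 M) at ωB97M-V/def2-TZVP//B3LYP-D3(BJ)/def2-SVP in the gas phase.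

The count can also start from the complex that the two molecules form. From this zero the saddle point stands at a barrier that comes to 19.2 kcal/mol above the complex of the two partners, in electronic energy at ωB97M-V/def2-TZVP//B3LYP-D3(BJ)/def2-SVP in the gas phase. The low-mode free energy from the same zero shows a barrier that comes to 21.3 kcal/mol above the complex of the two partners, in free energy (low modes after Grimme, 1 atm) at ωB97M-V/def2-TZVP//B3LYP-D3(BJ)/def2-SVP in the gas phase.

The path ends with a -46.9 kcal/mol reaction energy between the minima at the two ends of the path, in electronic energy at ωB97M-V/def2-TZVP//B3LYP-D3(BJ)/def2-SVP in the gas phase. The geometry method gives a -41.9 kcal/mol reaction energy between the minima at the two ends of the path, in electronic energy at B3LYP-D3(BJ)/def2-SVP in the gas phase. The relaxed molecules show a -46.6 kcal/mol reaction energy between the separate, relaxed molecules of the two sides, in electronic energy at ωB97M-V/def2-TZVP//B3LYP-D3(BJ)/def2-SVP in the gas phase. The blind forecast of -30.0 kcal/mol for the reaction energy in electronic energy between the separate, relaxed molecules of the two sides at ωB97M-V/def2-TZVP//B3LYP-D3(BJ)/def2-SVP in the gas phase turned out 16.6 kcal/mol too high.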